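How far apart do the barriers of the step `C[C:5]1=[C:8](O)[NH:1][CH2:3][CH2:9]O1>>C[C@:5]1(/[C:8](O)=[NH+:1]\[CH2-:3])O[CH2:9]1` lie in two kinds of calculation on one set of geometries, and what does that say for a next step of its class? As drawn, C5 bears a methyl group and the ring oxygen, and C8 bears a hydroxy group and N1, with a double bond between C5 and C8. Sorted by what happens to the bonds, this step stands with steps that start from one molecule, from a public data set, recomputed alike, in which likewise a carbon-carbon bond forms, a carbon-carbon bond breaks, a carbon-nitrogen single bond becomes a double bond and a carbon-carbon double bond becomes a single bond. In the steps of one class the same bonds change and the same ones share an atom; the members have at most 9 non-hydrogen atoms. The reactant is a six-membered ring that runs from C5 through C8, N1, C3 and C9 to the oxygen and back to C5. N1 carries one hydrogen, and C3 and C9 are methylene groups bonded to each other. In the step, C9-C3 breaks and C9-C5 forms, while C8-C5 drops to a single bond. The new bond closes a three-membered ring of C5, C9 and the oxygen, and C5 becomes a stereocentre that bears the methyl group and C8 outside this ring. C8, with its hydroxy group, is drawn doubly bonded to N1. N1 bears a formal positive charge, and C3, a methylene end on N1, bears a formal negative charge. Gas phase, electronic energies, barriers from the minimum at the reactant end of the path; the geometries come from B3LYP-D3(BJ)/def2-SVP. From B3LYP/def2-SVP to B3LYP-D3(BJ)/def2-SVP this step's barrier goes from 85.8 kcal/mol to 86.0 kcal/mol: by +0.2 kcal/mol. In its class, 38 steps computed alike, the same change comes to -1.1 kcal/mol in the median and to between -2.3 kcal/mol and +0.2 kcal/mol in eight of ten: this step lies at the upper edge of that span. A median move of -1.1 kcal/mol is less than the scatter around it: the allowance counts for more than the median; for a next step of this class computed alike, add the class's median to its barrier at B3LYP/def2-SVP and allow 1.3 kcal/mol either way for the barrier at B3LYP-D3(BJ)/def2-SVP: eight of ten or more of the counted steps lay inside. This step's own barriers, 85.8 kcal/mol at B3LYP/def2-SVP and 86.0 kcal/mol at B3LYP-D3(BJ)/def2-SVP, differ by 0.2 kcal/mol; with the median added the sum reads 84.7 kcal/mol and misses by 1.3 kcal/mol: within the allowance; on this step the median added makes the miss larger, not smaller. The 38 steps counted include this step.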